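Student: How high is the barrier when the imine carbon of `[H]/N=[CH:9]\[CH2:3][C:8](=[O:5])C(O)O` moves from carbon to oxygen, and what does the transition state look like?

Tutor: Let me begin with somebody who saw only the drawn structures and had to commit before any calculation. The forecaster pictured the step as a shift of C9 from the carbon next to the ketone to the ketone oxygen. Written with labels, the reaction is `[H]/N=[CH:9]\[CH2:3][C:8](C(O)O)=[O:5]>>[H]/N=[CH:9]\[O:5][C:8](C(O)O)=[CH2:3]`. In the drawing, C9-C3 breaks and C9-O5 forms. C8-O5 drops to a single bond, and C8-C3 rises to a double bond. The product is `[H]/N=[CH:9]\[O:5][C:8](=[CH2:3])C(O)O`. The reacting atoms C9, C3, C8 and O5 form a ring of four atoms at the transition state.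

From there the forecaster reasoned about the cost. It reasoned that a four-centre shift of a trigonal carbon should be electronically disfavoured. The forecaster thought that the imine nitrogen could help somewhat by letting C9 carry partial positive character on its way to the oxygen. The diol group on C8 was expected to stay a spectator. Even so, the forecaster argued that giving up a carbon-carbon single bond should be costly, since only a weak partial bond to oxygen would stand against it inside a small ring. As to the place of the saddle point, the forecaster assumed a product close in energy to the ketone or somewhat above it, and it reasoned that the transition state would therefore be central. Both partial bonds were expected to be stretched to nearly the same length, with the breaking bond expected to be the somewhat longer of the two.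

Now to the calculation, starting with the geometry. The bond that has to go starts with C9-C3 measuring 1.53 Å at the reactant end of the path. At the optimised saddle point we find C9-C3 measuring 2.17 Å at the transition state. On this distance, the forecast of 2.05 Å for C9-C3 is 0.12 Å shorter than the calculated value and counts as a hit. The other partial bond of the ring is the new one to oxygen, and the same structure has C9-O5 measuring 1.90 Å. The forecast of 1.95 Å for C9-O5 is 0.05 Å longer than the calculated value and counts as a hit. Once the shift is complete, the bond is there with C9-O5 measuring 1.37 Å at the product end of the path. The saddle point carries a single imaginary frequency of 751i cm-1.

Your next question is probably how far each bond has come at that point. A word on conventions: the charges are IAO charges and the bond orders are of Wiberg's kind, in the IAO basis, at B3LYP-D3(BJ)/def2-SVP. The ring shows a C9-C3 bond order of 0.36 at the transition state and a C9-O5 bond order of 0.39. The two bonds that only change their order stand at a C8-C3 bond order of 1.39 and a C8-O5 bond order of 1.38. Counted as progress, C9-C3 has made 64% of its change in bond order, while C9-O5 has made 38% of its change in bond order. Over the pair, the two forming and breaking bonds have made 51% of their change in bond order on average. Regarding where the saddle point lies along the path, the blind forecast that the transition state would be central holds: the saddle point is central.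

That leaves the energies you asked about at the start. For these, the level is ωB97M-V/def2-TZVP//B3LYP-D3(BJ)/def2-SVP in the gas phase and the energies are given in electronic energy, unless something else is named; a barrier is counted from the minimum at the reactant end of the path. Between ketone and enol ether the calculation gives a 12.2 kcal/mol reaction energy in electronic energy between the minima at the two ends of the path at ωB97M-V/def2-TZVP//B3LYP-D3(BJ)/def2-SVP in the gas phase. The climb to the four-membered saddle point comes out as a 68.3 kcal/mol barrier in electronic energy above the minimum at the reactant end of the path at ωB97M-V/def2-TZVP//B3LYP-D3(BJ)/def2-SVP in the gas phase. For that height, the blind forecast of 48.0 kcal/mol for the barrier in electronic energy above the minimum at the reactant end of the path at ωB97M-V/def2-TZVP//B3LYP-D3(BJ)/def2-SVP in the gas phase lies 20.3 kcal/mol under the calculated value.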